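`Clc1ccccc1-[c:3]1nc[cH:4][n:9][n:8]1.CS[C:7]#[CH:6]`

Which bonds have to be made and which broken among C3-C6, C4-C7, C3-N8 and N9-C4? You read that off the reaction as drawn: `Clc1ccccc1-[c:3]1nc[cH:4][n:9][n:8]1.CS[C:7]#[CH:6]>>CS[c:7]1[cH:4]cn[c:3](-c2ccccc2Cl)[cH:6]1.[N:9]#[N:8]`. The step drawn here, read from left to right, is a Diels-Alder reaction of a triazine or pyridazine with an alkyne in which dinitrogen leaves in the same kinetic step. From the saddle point the path followed at this level leads down to the aromatic ring and dinitrogen; at the bicyclic adduct's geometry, far below the saddle point, it crosses a nearly flat shelf, falling only a little, without stopping at a minimum: on this path cycloaddition and loss of dinitrogen are one step.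

What do you have on the left? The triazine is `Clc1ccccc1-[c:3]1nc[cH:4][n:9][n:8]1`, a six-membered ring with three nitrogen atoms. N8 and N9 are bonded to each other, and the third nitrogen carries no label. C3 stands between N8 and that third nitrogen and bears a phenyl group with a chlorine on the carbon next to its point of attachment. C4 is bonded to N9 and to an unlabelled ring carbon, and it bears a hydrogen. The partner is the alkyne `[CH:6]#[C:7]SC`, with a triple bond C6-C7. C6 bears a hydrogen, and C7 bears a methylthio group through its sulfur.

Which atoms pair up? C3 meets C6 and C4 meets C7: the bond C3-C6 forms, and the bond C4-C7 forms. And what is lost? C3-N8 breaks and N9-C4 breaks, and N8 and N9 stand alone as dinitrogen, `N#N`, with a triple bond between them. What is new in `CS[c:7]1[cH:4]cn[c:3](-c2ccccc2Cl)[cH:6]1`? It has a pyridine ring, six-membered with one nitrogen, in which C6 and C7 now lie between C3 and C4, and C6-C7 has gone from a triple bond to an aromatic bond.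

The class here is one where two molecules meet at the saddle point; the barriers stand above the separated molecules, and B3LYP-D3(BJ)/def2-SVP supplied energies, geometries and harmonic frequencies, for ideal gases at 298.15 K, 1 atm each. From electronic to Gibbs free energy a barrier adds three changes: zero-point energy, thermal enthalpy, and entropy times minus the temperature. A correction of +14.2 kcal/mol leads from this step's barrier of 16.6 kcal/mol in electronic energy to 30.8 kcal/mol in free energy. At the saddle point the two partners travel and tumble as one body; the free motion that is lost shows in the entropy term, +14.0 kcal/mol by itself. A median correction of +14.1 kcal/mol comes from 296 counted steps of the class; the range +12.9 kcal/mol to +15.4 kcal/mol covers four of five; the step told here lies inside that range. The class's lesson for a further step: electronic barrier plus 14.1 kcal/mol for the barrier in free energy; a margin of 1.3 kcal/mol covered at least four in five counted steps. Applied here the rule yields 30.7 kcal/mol, the calculation 30.8 kcal/mol; that leaves 0.1 kcal/mol, which is inside the margin.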